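`C[C@H]1c2cc(O)ccc2CC[N:8]1Cc1ccccc1C(=O)NCC/C=C/c1ccccc1.[CH3:9][Cl:5]`

How much does it cost the ring nitrogen N8 to take the methyl carbon C9 off chlorine?

Drawn out: `C[C@H]1c2cc(O)ccc2CC[N:8]1Cc1ccccc1C(=O)NCC/C=C/c1ccccc1.[CH3:9][Cl:5]>>C[C@H]1c2cc(O)ccc2CC[N@+:8]1(Cc1ccccc1C(=O)NCC/C=C/c1ccccc1)[CH3:9].[Cl-:5]`.

The change drawn is a displacement of halide from an alkyl halide by a tertiary amine.

Two bonds change: N8-C9 forms and C9-Cl5 breaks. N8 sits in a six-membered ring fused to a benzene ring that carries a hydroxyl group. It has three carbon neighbours: a ring methylene, the ring carbon bearing a methyl group, and a methylene outside the ring that links to a second benzene ring with an amide on it. The hydroxyl group, the amide and the alkene at the far end of the amide's chain hold none of the changing bonds. C9 carries three hydrogens and Cl5. In the product, N8 has four carbon neighbours and a formal positive charge, and Cl5 is a chloride anion.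

What does the transition state look like around C9? The optimised structure has lengths of 2.01 Å for N8-C9 and 2.31 Å for C9-Cl5 at the transition state. Those two lengths need their reference pictures. The chloromethane has C9-Cl5 at 1.79 Å at the reactant end. The product has N8-C9 of length 1.50 Å at the product end of the path.

Are N8, C9 and Cl5 on a straight line? The transition state has N8-C9-Cl5 at 175° at the saddle point.

Terms, for later reading: GFN2-xTB gave the Wiberg bond orders and the charges. How far have the two bonds changed at the saddle point? The calculation returns a bond order of 0.40 for N8-C9 at the transition state and a bond order of 0.51 for C9-Cl5.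

Which partner gives charge, and which receives it? The substrate has given up charge at the transition state, and the chloromethane has taken up charge at the saddle point.

Now for the cost itself.

OrbMol v2 (a neural network potential) yielded the structures and energies.

Energy convention: energies are gas-phase free energy (low modes after Grimme, 298 K, 1 atm), measured from the partners' complex, unless said otherwise.

Taking C9 off Cl5 with N8 comes at a barrier of 30.2 kcal/mol. The path was traced from one initial conformer. The potential was built to copy ωB97M-V in def2-TZVPD.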